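The forecaster could see the two drawn structures, the list of bonds that change, and the method to be used; it could see no energy, no length and no bond order. The reactant is `[H]/[N:4]=[CH:2]/N[CH:5]=[C:3](C)[CH3:6]` and the product is `C[C:3]([CH:5]1N[CH:2]1[NH2:4])=[CH2:6]`. The changes can be read off these drawings. C5-C2 forms. C6-H6 breaks. N4-H6 forms. C5 and C2 are both attached to the same bridging nitrogen, so the new carbon-carbon bond closes a three-membered ring that contains that nitrogen. The drawings also show C5-C3 as a bond that drops to a single bond, C3-C6 as one that rises to a double bond, and C2-N4 as one that drops to a single bond. The reacting atoms C6, H6, N4, C2, C5 and C3 make up a ring of six atoms.

The forecaster pictured all of these changes as one continuous motion through that six-atom ring. It reasoned that the ring would be compact, since the two ends of the new carbon-carbon bond are separated by a single atom. The hydrogen would then have to travel from the methyl carbon to the nitrogen with poor orbital overlap. The forecaster argued that the product would lie above the reactant, because a small ring is created and the conjugation of the nitrogen lone pair with the double bonds should be given up. From these two points the forecaster concluded that the barrier should exceed that of an ordinary reaction of this type. The forecaster inferred that a climb in energy should place the saddle point on the product side of the path. It expected the hydrogen to be past the middle of its transfer, with the bond to C6 clearly stretched and the bond to N4 already short.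

The geometry of the located saddle point comes first. The calculation gives lengths of 2.00 Å for C5-C2 and 1.22 Å for N4-H6 and 1.51 Å for C6-H6 at the transition state. For reference, the hydrogen starts with C6-H6 at 1.10 Å at the reactant end of the path and finishes with N4-H6 at 1.02 Å at the product end of the path. The vibration along the path is a single imaginary frequency of 1135i cm-1. How far each bond has changed needs a definition: charges are IAO charges and bond orders are Wiberg bond orders in the IAO basis, at B3LYP-D3(BJ)/def2-SVP. On that scale, C5-C2 has covered 37% of the way to its product bond order at the transition state, while N4-H6 has covered 60% of the way to its product bond order and C6-H6 has covered 64% of the way to its product bond order. As an overall measure, on average the three forming and breaking bonds stand at 54% of their change in bond order. About the course of the path, the path runs in one stage.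

The energies need a convention as well: the level is M06-2X/def2-TZVP//B3LYP-D3(BJ)/def2-SVP in the gas phase and the energies are given in electronic energy, unless something else is named; a barrier is counted from the minimum at the reactant end of the path. The calculation gives a 50.7 kcal/mol barrier in electronic energy above the minimum at the reactant end of the path at M06-2X/def2-TZVP//B3LYP-D3(BJ)/def2-SVP in the gas phase. The product side is described by a reaction energy of 18.2 kcal/mol in electronic energy between the minima at the two ends of the path at M06-2X/def2-TZVP//B3LYP-D3(BJ)/def2-SVP in the gas phase.

The guesses can now be taken one at a time. On the height of the climb, the blind forecast of 48.0 kcal/mol for the barrier in electronic energy above the minimum at the reactant end of the path at M06-2X/def2-TZVP//B3LYP-D3(BJ)/def2-SVP in the gas phase came out 2.7 kcal/mol too low. On the place of the saddle point along the path, the blind forecast that the transition state would be late does not hold: the transition state is central. On the forming bond to hydrogen, the blind forecast of 1.28 Å for N4-H6 at the transition state came out 0.06 Å too long, which counts as a hit. On the breaking bond to hydrogen, the forecast of 1.42 Å for C6-H6 came out 0.09 Å too short, which counts as a hit.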